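Let us begin with what the forecaster could see, and what not. It had the two drawn structures, the list of bonds that change, the level of theory and the medium. It had no number from any calculation. You have the same drawings in front of you: the reactant `C/[C:7](=[CH:3]\N)[C:2](C)(C)[OH:9]` and the product `C[C:7]([CH:3](N)[OH:9])=[C:2](C)C`.

What do the drawings say? In the reactant the hydroxyl oxygen O9 sits on C2, a carbon that bears two methyl groups as well. C2 is bonded to C7, and C7 is doubly bonded to C3, the carbon that bears the amino group. In the product O9 sits on C3. Between the two drawings C2-O9 breaks and C3-O9 forms. C7-C3 drops to a single bond, and C2-C7 rises to a double bond. The four reacting atoms C2, C7, C3 and O9 make a ring of four.

How did the forecast run from there? The forecaster pictured the transition state as an incipient ion pair, with a hydroxide-like oxygen expected to bridge both termini of a cation-like allyl fragment. It reasoned that the methyl groups on C2, the amino group on C3 and the methyl group on C7 would all stabilise the positive charge. It thought that negative charge gathered on one oxygen would be costly in the gas phase, so the barrier was expected to stay high. The forecaster argued that the stabilised cation side should nevertheless bring the barrier below that of an unsubstituted hydroxyl shift. The forecaster judged the two sides nearly balanced in energy. It therefore expected the two carbon-oxygen contacts to be nearly equal in length, and it expected a central transition state.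

Now to the calculation, geometry before energy. At the saddle point the calculation gives C3-O9 at 2.35 Å and C2-O9 at 2.34 Å at the transition state. How strongly does the oxygen bind to each carbon there? A word on terms: by bond order is meant the Wiberg bond order in the IAO basis, by charge the IAO charge, at B3LYP-D3(BJ)/def2-SVP on the data set's geometries. The calculation gives a C3-O9 bond order of 0.25 at the transition state and a C2-O9 bond order of 0.27. On the two together: on average the two forming and breaking bonds stand at 49% of their change in bond order. And the charge on the bridging atom? The calculation gives O9 with a charge of -0.86 e.

Next you need the energies, and with them a convention: barriers are counted from the reactant as the data set optimised it on its own; unless something else is named they are given in electronic energy, in the gas phase, at B3LYP-D3/TZVP. The energies are the RGD1 data set's own, at B3LYP-D3/TZVP; the set assigned the saddle point to this reaction with a trained classifier and reports no path followed from it at a DFT level; bond orders and charges are ours, at B3LYP-D3(BJ)/def2-SVP on the data set's geometries. For the forward climb the calculation gives a barrier in electronic energy at B3LYP-D3/TZVP in the gas phase (above the reactant as the data set optimised it on its own) that comes to 48.1 kcal/mol. For the balance of the two sides it gives a reaction energy in electronic energy at B3LYP-D3/TZVP in the gas phase (between the molecules of the two sides, each as the data set optimised it on its own) that comes to 1.8 kcal/mol. For the way back it gives a reverse barrier in electronic energy at B3LYP-D3/TZVP in the gas phase (above the product as the data set optimised it on its own) that comes to 46.3 kcal/mol.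

That leaves the verdicts, item by item. On the forming bond: the blind forecast of 2.05 Å for C3-O9 at the transition state came out 0.30 Å too short. On the breaking bond: the forecast of 2.05 Å for C2-O9 came out 0.29 Å too short. On the position of the saddle point: the blind forecast that the transition state would be central holds: this is a central transition state. On the height of the climb: the blind forecast of 38.0 kcal/mol for the barrier in electronic energy at B3LYP-D3/TZVP in the gas phase (above the reactant as the data set optimised it on its own) came out 10.1 kcal/mol too low.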